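`CO[C:6](=[CH2:9])/[CH:4]=[CH:2]/CCC/[CH:8]=[CH:3]/C(F)(F)F`

A: C6 carries a methoxy group and is double-bonded to the methylene end C9. C6 is also joined to C4, and C4 is double-bonded to C2. A chain of three methylene groups links C2 to C8, and C8 is double-bonded to C3, which bears the trifluoromethyl group.

B: Write out the step.

A: `CO[C:6](=[CH2:9])/[CH:4]=[CH:2]/CCC/[CH:8]=[CH:3]/C(F)(F)F>>CO[C:6]1=[CH:4][C@@H:2]2CCC[C@H:8]2[C@H:3](C(F)(F)F)[CH2:9]1`

The step drawn here, read from left to right, is an intramolecular Diels-Alder reaction.

B: Which bonds change in the drawing?

A: C9-C3 and C2-C8 are the two new bonds. C6-C4 rises to a double bond. C9-C6 drops to a single bond, and so do C4-C2 and C3-C8. The drawn product has a five-membered ring fused to a six-membered ring.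

B: What would one expect from the structures alone?

A: The forecaster expected both bonds to form in a single passage through one transition state, so it concluded that the path would have one stage. The forecaster reasoned that the tether would force C9 onto C3, a mismatched pairing, and it thought that one trifluoromethyl group would give the alkene only mild activation. The barrier should then stay in the ordinary range and should not be low.

B: And the two new bonds, would they keep pace?

A: The forecaster expected C2-C8 to run ahead of C9-C3, since the tether should hold that pair closest. It reasoned that C9-C3 would trail next to the trifluoromethyl group. The forecaster judged that the transition state would sit midway along the path, since the methoxy-bearing unit should be a reasonably good donor and the reaction should release energy.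

B: Then the conventions for the path.

A: What follows is electronic energy at B3LYP-D3(BJ)/def2-SVP in the gas phase wherever nothing else is named, with each barrier counted from the minimum at the reactant end of the path. Charges are IAO charges and bond orders are Wiberg bond orders in the IAO basis.

B: Where do C9-C3 and C2-C8 stand at the foot of the climb?

A: At 2% of the stretch of the path in which the bonds change the electronic energy at B3LYP-D3(BJ)/def2-SVP in the gas phase is 9.6 kcal/mol above the minimum at the reactant end of the path, with C9-C3 at 2.75 Å (bond order 0.06), C2-C8 at 2.61 Å (0.06).

B: Where does the transition state lie?

A: The transition state comes at 49% of the stretch of the path in which the bonds change. The blind forecast that the transition state would be central does not hold: judged by how far the bond changes have come, the transition state is early.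

B: How high is it?

A: The calculation gives a 20.1 kcal/mol barrier in electronic energy above the minimum at the reactant end of the path at B3LYP-D3(BJ)/def2-SVP in the gas phase. Beside it stands a 25.5 kcal/mol barrier in electronic energy above the minimum at the reactant end of the path at ωB97M-V/def2-TZVP//B3LYP-D3(BJ)/def2-SVP in the gas phase. The blind forecast of 24.0 kcal/mol for the barrier in electronic energy above the minimum at the reactant end of the path at B3LYP-D3(BJ)/def2-SVP in the gas phase came out 3.9 kcal/mol too high.

B: Do C9-C3 and C2-C8 change together or one after the other?

A: The blind forecast that C2-C8 would change before C9-C3 along the path does not hold: along the path C9-C3 and C2-C8 change together. C9-C3 and C2-C8 are about equally far along at the transition state.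

B: How many stages does the path have?

A: The blind forecast that the path would run in one stage holds: the path runs in one stage.

B: And further on, at C9-C3 and C2-C8?

A: At 77% of the stretch of the path in which the bonds change the electronic energy at B3LYP-D3(BJ)/def2-SVP in the gas phase is 6.4 kcal/mol above the minimum at the reactant end of the path, with C9-C3 at 1.96 Å (bond order 0.77), C2-C8 at 1.86 Å (0.78). The point at 77% of that stretch is not the path's end: its energy stands 36.2 kcal/mol above the minimum at the product end of the path. The step comes to a reaction energy of -29.8 kcal/mol in electronic energy between the minima at the two ends of the path at B3LYP-D3(BJ)/def2-SVP in the gas phase.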